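Begin with what the drawing of `CC[C@@:4]12O[C@@H:7]([CH:9]=[CH:6]1)[C:3](C(F)(F)F)=[C:1]2C(F)(F)F` can vouch for. An ethyl group sits on the bridgehead C4, a hydrogen sits on the other bridgehead C7, and an oxygen links the two. Two carbon bridges also join C4 to C7. One runs through C1 and C3, each bearing a trifluoromethyl group; the other runs through C6 and C9, each bearing a hydrogen.

Which bonds have to go? Each carbon bridge can leave, and the drawing fixes what each exit entails. One exit is `CC[C@@:4]12O[C@@H:7]([CH:9]=[CH:6]1)[C:3](C(F)(F)F)=[C:1]2C(F)(F)F>>CC[c:4]1o[cH:7][cH:9][cH:6]1.FC(F)(F)[C:3]#[C:1]C(F)(F)F`: C4-C1 and C7-C3 break, the bridge of C1 and C3 leaves as an alkyne with both trifluoromethyl groups, and the ethyl group stays on a furan. In that ring, C4-C6 and C9-C7 gain double-bond character and C6-C9 drops to a single bond. The other exit is `CC[C@:4]12O[C@H:7]([CH:9]=[CH:6]1)[C:3](C(F)(F)F)=[C:1]2C(F)(F)F>>CC[c:4]1o[cH:7][c:3](C(F)(F)F)[c:1]1C(F)(F)F.[CH:6]#[CH:9]`: C4-C6 and C7-C9 break, the bridge of C6 and C9 leaves as acetylene, and both trifluoromethyl groups stay on the furan beside the ethyl group. The reactants drawn for the two exits are mirror images, but either enantiomer can take either path. Leaving with the trifluoromethyl groups is the loss of more substituted bridge; leaving with the two hydrogens is the loss of less substituted bridge.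

What can the structures alone say about these two exits? One would expect the trifluoromethyl groups to decide the matter. The forecaster reasoned that two such groups would be poorly accommodated on an alkyne. It thought that electron deficiency would gather at C1 and C3 on the way to that alkyne. The forecaster argued that on the other path the closing ring would spread the electron demand and that acetylene would depart with little penalty. The forecaster expected that the acetylene path would have the lower barrier, and it guessed a figure for the gap.

Unless something else is named, an energy here is an electronic energy at ωB97M-V/def2-TZVP on geometries from B3LYP-D3(BJ)/def2-SVP in the gas phase, and a barrier is counted from the reactant at its lowest located minimum. The blind forecast that the loss of less substituted bridge path would have the lower barrier does not hold: the barrier in electronic energy above the reactant at its lowest located minimum at ωB97M-V/def2-TZVP//B3LYP-D3(BJ)/def2-SVP in the gas phase on the loss of less substituted bridge path, 39.8 kcal/mol, is higher than that on the loss of more substituted bridge path, 37.6 kcal/mol. As for the size of the gap, the blind forecast of 6.0 kcal/mol for the gap by which the loss of less substituted bridge path would lie below the other, both barriers taken in electronic energy above the reactant at its lowest located minimum at ωB97M-V/def2-TZVP//B3LYP-D3(BJ)/def2-SVP in the gas phase, came out 8.2 kcal/mol too large.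

A barrier leaves open what the structure at the top looks like. For that one needs the state of the breaking bonds, and bond orders are Wiberg bond orders in the IAO basis, at B3LYP-D3(BJ)/def2-SVP. Take the bonds to the bridge with the trifluoromethyl groups: C4-C1 has made 67% of its change in bond order at the transition state of the loss of more substituted bridge path, and C7-C3 has made 60% of its change in bond order. The transition state of the loss of more substituted bridge path is late. The bonds to the bare bridge come next: C4-C6 has made 60% of its change in bond order at the transition state of the loss of less substituted bridge path, and C7-C9 has made 59% of its change in bond order. At the transition state of the loss of less substituted bridge path, C4-C6 and C7-C9 are about equally far along, and the transition state of the loss of less substituted bridge path is central.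

Where do the two paths stand against each other? Set side by side, the loss of more substituted bridge path is favoured over the loss of less substituted bridge path, of the paths computed, and the barrier in electronic energy above the reactant at its lowest located minimum at ωB97M-V/def2-TZVP//B3LYP-D3(BJ)/def2-SVP in the gas phase of the loss of more substituted bridge path lies 2.2 kcal/mol below that of the loss of less substituted bridge path.

What tells the two saddle points apart? Start with how far the breaking bonds have come. The mean share of their change in bond order that the two breaking bonds have made at the transition state of the loss of less substituted bridge path, 60%, and that at the transition state of the loss of more substituted bridge path, 63%, are about the same. And how evenly do the bonds of each pair break? The synchronicity at the transition state of the loss of less substituted bridge path, 1.00, is larger than that at the transition state of the loss of more substituted bridge path, 0.94.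

What of the separated fragments on each side? The reaction energy in electronic energy between the separate, relaxed molecules of the two sides at ωB97M-V/def2-TZVP//B3LYP-D3(BJ)/def2-SVP in the gas phase on the loss of less substituted bridge path, 14.7 kcal/mol, is lower than that on the loss of more substituted bridge path, 27.0 kcal/mol.

One check is still open, and it concerns the barriers on the functional used for the geometries. The barrier in electronic energy above the reactant at its lowest located minimum at B3LYP-D3(BJ)/def2-SVP in the gas phase on the loss of more substituted bridge path, 32.1 kcal/mol, is lower than that on the loss of less substituted bridge path, 35.2 kcal/mol.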